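The reaction as drawn is `COC(=O)c1ccc(/[CH:4]=[CH:6]/[CH2:7][N:2]=[N+:9]=[N-:5])cc1>>COC(=O)c1ccc([C@@H:4]([CH:6]=[CH2:7])[N:5]=[N+:9]=[N-:2])cc1`. On the left, C4 is an alkene carbon that carries the aromatic ring, and the methyl ester group stands para to the chain on that ring. C6 is the other alkene carbon, and C7 is a methylene carbon that holds the azide group through N2. On the right, C4 holds the azide group through N5, the opposite end of the three nitrogens, and C6 and C7 make up a terminal vinyl group. So N5-C4 forms and N2-C7 breaks, while C7-C6 rises to a double bond and C6-C4 drops to a single bond. The step drawn here, read from left to right, is a [3,3]-sigmatropic shift of an allylic azide (Winstein rearrangement).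

The saddle point and the minima on both sides were optimised at B3LYP-D3(BJ)/def2-SVP in the gas phase, and every other level discussed here is a single point on those geometries. How high is the barrier at the level of the optimisation? What do the other levels give for this one saddle point, and how far do their numbers stand from the first? Unless something else is named, an energy here is an electronic energy at B3LYP-D3(BJ)/def2-SVP in the gas phase, and a barrier is counted from the reactant at its lowest located minimum. For this step the calculation finds a 25.7 kcal/mol barrier in electronic energy above the reactant at its lowest located minimum at B3LYP-D3(BJ)/def2-SVP in the gas phase. The first of the other levels gives a 28.5 kcal/mol barrier in electronic energy above the reactant at its lowest located minimum at B3LYP/def2-SVP//B3LYP-D3(BJ)/def2-SVP in the gas phase. Three further levels share one functional and differ in basis set. With the first of them the step has a 32.4 kcal/mol barrier in electronic energy above the reactant at its lowest located minimum at ωB97X-D/def2-SVP//B3LYP-D3(BJ)/def2-SVP in the gas phase. The second of them gives a 30.1 kcal/mol barrier in electronic energy above the reactant at its lowest located minimum at ωB97X-D/def2-TZVP//B3LYP-D3(BJ)/def2-SVP in the gas phase. The third returns a 29.5 kcal/mol barrier in electronic energy above the reactant at its lowest located minimum at ωB97X-D/6-311+G(d,p)//B3LYP-D3(BJ)/def2-SVP in the gas phase.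

Now the reaction energies, taken in the same order of levels. The calculation opens with a reaction energy in electronic energy between the separate, relaxed molecules of the two sides at B3LYP-D3(BJ)/def2-SVP in the gas phase that comes to 4.5 kcal/mol. Next stands a reaction energy in electronic energy between the separate, relaxed molecules of the two sides at B3LYP/def2-SVP//B3LYP-D3(BJ)/def2-SVP in the gas phase that comes to 5.9 kcal/mol. Then comes a reaction energy in electronic energy between the separate, relaxed molecules of the two sides at ωB97X-D/def2-SVP//B3LYP-D3(BJ)/def2-SVP in the gas phase that comes to 3.5 kcal/mol. The fourth entry is a reaction energy in electronic energy between the separate, relaxed molecules of the two sides at ωB97X-D/def2-TZVP//B3LYP-D3(BJ)/def2-SVP in the gas phase that comes to 3.7 kcal/mol. The series closes with a reaction energy in electronic energy between the separate, relaxed molecules of the two sides at ωB97X-D/6-311+G(d,p)//B3LYP-D3(BJ)/def2-SVP in the gas phase that comes to 3.2 kcal/mol.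

How far, then, does each barrier stand from the one at the level of the optimisation? For the first of the other levels, set against B3LYP-D3(BJ)/def2-SVP, B3LYP/def2-SVP//B3LYP-D3(BJ)/def2-SVP raises the barrier, counted from the reactant at its lowest located minimum, by 2.8 kcal/mol, both in electronic energy in the gas phase. For the second, set against B3LYP-D3(BJ)/def2-SVP, ωB97X-D/def2-SVP//B3LYP-D3(BJ)/def2-SVP raises the barrier, counted from the reactant at its lowest located minimum, by 6.7 kcal/mol, both in electronic energy in the gas phase. For the third, set against B3LYP-D3(BJ)/def2-SVP, ωB97X-D/def2-TZVP//B3LYP-D3(BJ)/def2-SVP raises the barrier, counted from the reactant at its lowest located minimum, by 4.4 kcal/mol, both in electronic energy in the gas phase. For the fourth, set against B3LYP-D3(BJ)/def2-SVP, ωB97X-D/6-311+G(d,p)//B3LYP-D3(BJ)/def2-SVP raises the barrier, counted from the reactant at its lowest located minimum, by 3.8 kcal/mol, both in electronic energy in the gas phase.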